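`COC(=O)[N-:8][N+:7](C)=[CH2:1].c1coc(C[C:9]#[CH:4])n1`

Both reactions use the same partner, `COC(=O)[N-:8][N+:7](C)=[CH2:1]`, with a methyl group on N7 and a methoxycarbonyl group on N8. Both also use a terminal alkyne, whose two triple-bonded carbons are C9 and C4, and a methylene carbon attached to C9. For the oxazol-2-yl member the drawing is `COC(=O)[N-:8][N+:7](C)=[CH2:1].c1coc(C[C:9]#[CH:4])n1>>COC(=O)[N:8]1[N:7](C)[CH2:1][C:9](Cc2ncco2)=[CH:4]1`. C1-C9 forms, N8-C4 forms, and the ring that closes holds C1, C9, C4, N8 and N7. C1-N7 drops to a single bond, and C9-C4 is drawn triple on the left and double on the right. The other member makes the same changes.

One thing differs: the group on the methylene carbon. The oxazol-2-yl member starts from `[CH:4]#[C:9]Cc1ncco1`, and the methoxycarbonyloxy member from `[CH:4]#[C:9]COC(=O)OC`. In the first, the methylene carbon carries a ring through a carbon that lies between nitrogen and oxygen. In the second, it carries an oxygen of a carbonate. The group stands on an atom that neither gains nor loses a bond. The first atom of each group stands two bonds from C9, with the methylene carbon between them.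

Does a change that far out reach the barrier at all? Does it touch C1-C9, at the end of the alkyne that carries the chain, or N8-C4, at the open end? And where does each reaction end?

Start with the barrier. The setting, unless another is named: electronic energy, ωB97M-V/def2-TZVP//B3LYP-D3(BJ)/def2-SVP, the gas phase, with a barrier measured from the separated molecules. Going from the methoxycarbonyloxy member to the oxazol-2-yl member raises the barrier in electronic energy above the separated molecules at ωB97M-V/def2-TZVP//B3LYP-D3(BJ)/def2-SVP in the gas phase by 1.1 kcal/mol, from 4.6 kcal/mol to 5.7 kcal/mol.

Now to the transition state of each member. Bond orders are Wiberg bond orders in the IAO basis, at B3LYP-D3(BJ)/def2-SVP. The bond to ask about next is C1-C9, the one at the carbon bearing the chain. The optimised structures have a C1-C9 distance of 2.30 Å at the transition state of the methoxycarbonyloxy member and a C1-C9 distance of 2.33 Å at the transition state of the oxazol-2-yl member.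

Then comes N8-C4, along with the way the work divides between the two new bonds. The two members are about the same in the N8-C4 distance, the mean share of their change in bond order that the two forming bonds have made and the synchronicity, all at the transition state.

Within each member, which new bond has come further? In the calculation, at the transition state of the methoxycarbonyloxy member, C1-C9 and N8-C4 are about equally far along. C1-C9 and N8-C4 are about equally far along at the transition state of the oxazol-2-yl member.

Where on the path does the saddle point stand? The transition state is early in both members.

Where does each step end? The reaction energy in electronic energy between the separate, relaxed molecules of the two sides at ωB97M-V/def2-TZVP//B3LYP-D3(BJ)/def2-SVP in the gas phase for the methoxycarbonyloxy member, -70.3 kcal/mol, is lower than that for the oxazol-2-yl member, -68.0 kcal/mol.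

Last comes the pair of barriers from the geometry optimisation, where the barrier in electronic energy above the separated molecules at B3LYP-D3(BJ)/def2-SVP in the gas phase for the oxazol-2-yl member, 0.2 kcal/mol, is higher than that for the methoxycarbonyloxy member, -1.3 kcal/mol.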